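I have one drawing in front of me: `C[C:4](=O)[O:5]/[CH:9]=[CH:3]\[C:2](c1ccoc1)=[O:7]>>C[C:4](=O)[O:7]/[C:2](c1ccoc1)=[CH:3]\[CH:9]=[O:5]`. As drawn, from left to right, this step is a 1,5-shift of an acyl group between the two oxygens of an enol ester of a 1,3-dicarbonyl compound.

The forecaster thought the geometry should make this step possible. The forecaster reasoned that the double bond between C9 and C3 would hold the chain cis and bring O7 close to C4. It pictured O7 attacking C4 while O5 departs, with C4 bound to both oxygens at once.

I stop and read the drawing myself. C4 is the acetyl carbon, and it is bound to O5. O5 is bound to C9. C9 is double-bonded to C3. C3 is joined to C2. C2 carries the furan ring and is double-bonded to O7. Now the right side. O7-C4 forms. O5-C4 breaks. O7-C2 drops to a single bond. C2-C3 rises to a double bond. C3-C9 drops to a single bond. C9-O5 rises to a double bond. The ketone has become an enol acetate, and the far end has become an aldehyde.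

The forecaster reasoned that turning a ketone into an aldehyde would be uphill. It expected the product to lie above the reactant, and it expected a late transition state as a result. The forecaster inferred that O7-C4 would be the shorter of the two partial bonds at that point. It judged that the chain would be preorganized, and it expected the barrier to come mainly from pyramidalizing C4 and giving up the conjugation of the ester.

Now I turn to the calculation, one item at a time. I start with the bond that breaks.

For O5-C4 the optimised structures give an O5-C4 distance of 1.40 Å at the reactant end of the path and an O5-C4 distance of 1.76 Å at the transition state. The forecast of 1.92 Å for O5-C4 was 0.16 Å too long.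

Now the bond that forms. For O7-C4 the calculation has an O7-C4 distance of 1.39 Å at the product end of the path and an O7-C4 distance of 1.76 Å at the transition state. The forecast of 1.82 Å for O7-C4 was 0.06 Å too long, which counts as a hit.

Lengths are done. I need bond orders next. Bond orders are Wiberg bond orders in the IAO basis and charges are IAO charges, at B3LYP-D3(BJ)/def2-SVP.

How far have the two bonds come? I read an O7-C4 bond order of 0.46 at the transition state and an O5-C4 bond order of 0.46. O7-C4 has made 47% of its change in bond order, and O5-C4 has made 53% of its change in bond order. The two forming and breaking bonds have made 50% of their change in bond order on average. On the position along the path: the blind forecast that the transition state would be late does not hold: the transition state is central.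

I walk along the chain from O7 to O5. At the ketone end I find an O7-C2 bond order of 1.38 at the transition state, beside a C2-C3 bond order of 1.31. Toward O5 come a C3-C9 bond order of 1.41 and a C9-O5 bond order of 1.43.

What about the charges on the three atoms that pass the acetyl group along? O5 has -0.32 e on O5 at the reactant end of the path and -0.38 e on O5 at the transition state. O7 has -0.45 e on O7 at the reactant end of the path and -0.41 e on O7 at the transition state. C4 has 0.55 e on C4 at the reactant end of the path and 0.55 e on C4 at the transition state.

Energies remain. Unless something else is named, barriers are counted from the reactant at its lowest located minimum and given in free energy (harmonic, 1 atm), in the gas phase, at ωB97M-V/def2-TZVP//B3LYP-D3(BJ)/def2-SVP. The path has a single stage. The two ends are separated by a reaction energy that comes to 3.2 kcal/mol between the reactant and the product, each at its lowest located minimum, in free energy (harmonic, 1 atm) at ωB97M-V/def2-TZVP//B3LYP-D3(BJ)/def2-SVP in the gas phase.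

How high is the climb? The step has a barrier that comes to 18.1 kcal/mol above the reactant at its lowest located minimum, in free energy (harmonic, 1 atm) at ωB97M-V/def2-TZVP//B3LYP-D3(BJ)/def2-SVP in the gas phase. The blind forecast of 27.0 kcal/mol for the barrier in free energy (harmonic, 1 atm) above the reactant at its lowest located minimum at ωB97M-V/def2-TZVP//B3LYP-D3(BJ)/def2-SVP in the gas phase was 8.9 kcal/mol too high.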